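Student: How high is the barrier when the thiolate displaces bromide from the isopropyl carbon, and what does the top of the path look like?

Tutor: Let us begin where a forecaster began who saw only the drawings. The forecaster pictured sulfur approaching the carbon from the side opposite bromine. It reasoned that the new bond would grow as the old one stretched. The forecaster thought a polarizable sulfur anion and a polarizable leaving group should keep the electronic cost of the exchange down. It reasoned that the two methyl groups on the carbon and the tert-butyl group on sulfur would get in each other's way and push the barrier up. The forecaster argued that the polar medium would favour the localized charge of the reactants over the spread-out charge at the top, which should add to the climb. On the geometry, the forecaster reasoned that both changing bonds join large, diffuse atoms, so that both should be long at the top. It expected the bond to bromine to be stretched and the bond to sulfur to be still extended beyond its final length. The forecaster thought a large release of energy would pull the top toward the reactants, while it judged that the mutual hindrance of the two alkyl groups would push it the other way. The forecaster concluded that these two pulls would balance.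

Now to the structures themselves. The labelled reaction is `CC(C)(C)[S-:9].C[CH:8](C)[Br:3]>>CC(C)(C)[S:9][CH:8](C)C.[Br-:3]`. S9-C8 forms and C8-Br3 breaks, and nothing else in the drawings changes. For the names used from here on, partner A is `CC(C)(C)[S-:9]`, which bears S9, and partner B is `C[CH:8](C)[Br:3]`, which bears Br3 and C8.

Take the geometry of the saddle point, bond by bond. The optimised structure has S9-C8 measuring 2.92 Å at the transition state, against S9-C8 measuring 1.86 Å at the product end of the path. On that distance, the blind forecast of 2.55 Å for S9-C8 at the transition state came out 0.37 Å too short. The bond to the leaving group starts with C8-Br3 measuring 2.03 Å at the reactant end of the path, and the saddle point shows C8-Br3 measuring 2.53 Å at the transition state. The forecast of 2.48 Å for C8-Br3 came out 0.05 Å too short, which counts as a hit. The three reacting atoms make an angle S9-C8-Br3 of 148° at the transition state.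

Lengths alone do not tell how far each bond has changed, and for that we need a convention: by bond order is meant the Wiberg bond order in the IAO basis, by charge the IAO charge, at B3LYP-D3(BJ)/ma-def2-SVP (with p functions on hydrogen). With it, S9-C8 has covered 25% of the way to its product bond order at the transition state, and C8-Br3 has covered 51% of the way to its product bond order. The calculation also says that on average the two forming and breaking bonds stand at 38% of their change in bond order. As to where the saddle point lies along the path, the blind forecast that the transition state would be central does not hold: this is an early transition state.

The charge moves along with the bonds. In the calculation, partner A has given up 0.23 e of charge at the transition state. Bromine goes from Br3 with a charge of -0.19 e at the reactant end of the path to Br3 with a charge of -0.63 e at the transition state.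

Your first question, the height, comes now, and it needs its own convention: unless something else is named, an energy here is an electronic energy at ωB97M-V/def2-TZVP on geometries from B3LYP-D3(BJ)/ma-def2-SVP (with p functions on hydrogen) in a conductor-like polarizable continuum model of acetonitrile, and a barrier is counted from the complex of the two partners; the geometries were optimised in that medium too. Computed between the two ends of the path is a -36.3 kcal/mol reaction energy in electronic energy between the minima at the two ends of the path at ωB97M-V/def2-TZVP//B3LYP-D3(BJ)/ma-def2-SVP (with p functions on hydrogen) in a conductor-like polarizable continuum model of acetonitrile. The climb itself comes out as a barrier of 16.3 kcal/mol in electronic energy above the complex of the two partners at ωB97M-V/def2-TZVP//B3LYP-D3(BJ)/ma-def2-SVP (with p functions on hydrogen) in a conductor-like polarizable continuum model of acetonitrile. For this number, the blind forecast of 17.0 kcal/mol for the barrier in electronic energy above the complex of the two partners at ωB97M-V/def2-TZVP//B3LYP-D3(BJ)/ma-def2-SVP (with p functions on hydrogen) in a conductor-like polarizable continuum model of acetonitrile came out 0.7 kcal/mol too high, which counts as a hit.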